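Start with the groups around the reacting atoms in `C[C:8]1(C)[CH:9]=[C:3](c2ccc(C#N)cc2)[CH:1]=[CH:5][S:6]1>>C[C:8](C)=[CH:9]/[C:3](c1ccc(C#N)cc1)=[CH:1]\[CH:5]=[S:6]`. C8 carries two methyl groups and has S6 and C9 as its ring neighbours. S6 has C8 and C5 as its two partners. As drawn, from left to right, this step is a six-electron ring opening of a 2H-thiopyran, in which the bond from sulfur to the saturated ring carbon breaks, to an open-chain thiocarbonyl compound with a cis middle double bond.

The molecule on the left is a six-membered ring of one sulfur atom and five carbons. The ring runs from S6 through C8, C9, C3 and C1 to C5 and back to S6, with double bonds at C9-C3 and C1-C5. C9, C1 and C5 each carry one hydrogen. C3 carries a para-cyanophenyl group, a benzene ring with a cyano group at the position opposite its link to C3.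

The molecule on the right is an open chain with the same atoms in the same sequence, with C8 at one end and S6 at the other. S6-C8 breaks, which leaves S6 joined to C5 alone. No pair of atoms is newly joined on the right. S6-C5 rises to a double bond, and this is the thiocarbonyl end of the chain. C8-C9 rises to a double bond, and the two methyl groups stand on its outer carbon. C3-C1 rises to a double bond, the middle one of the chain, and the para-cyanophenyl group stands on C3 of that bond. C9-C3 and C1-C5 each drop to a single bond.

Electronic energies in the gas phase are used throughout; the two levels differ in how the energy is computed, not in the structures: the geometries are those of B3LYP-D3(BJ)/def2-SVP; each reaction energy is taken between the reactant and the product, each at its lowest located minimum. The reaction energy of this step is 11.0 kcal/mol at B3LYP/def2-SVP, 13.4 kcal/mol at B3LYP-D3(BJ)/def2-SVP: the reaction energy shifts by +2.4 kcal/mol. For this class (290 counted steps), the same change of level shifts the reaction energy by +2.7 kcal/mol in the median, by +1.4 kcal/mol to +4.0 kcal/mol in eight of ten; this step is among those counted and lies inside that span. Given a further step of the class, the class's rule gives that step's reaction energy at B3LYP-D3(BJ)/def2-SVP as the one at B3LYP/def2-SVP plus 2.7 kcal/mol, with a margin of 1.3 kcal/mol, as far as that span reaches from the median; such a margin covers the move from one level to the other and says nothing of the error left at the second. This step by the rule: 11.0 kcal/mol plus 2.7 kcal/mol comes to 13.7 kcal/mol; at B3LYP-D3(BJ)/def2-SVP the calculation gives 13.4 kcal/mol, a gap of 0.3 kcal/mol, inside the margin.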